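Bonds to make and break, by label, read off the drawn reaction: `[BH3-:4][NH3+:3].C/[N:7]=[CH:2]/c1cccc(C#N)c1>>[BH2:4][NH2:3].C[NH:7][CH2:2]c1cccc(C#N)c1`. As drawn, from left to right, this step is a transfer of two hydrogens from an amine borane to an imine.

Two bonds form: H3-N7 and H4-C2. Two bonds break: H3-N3 and B4-H4. C2-N7 drops to a single bond. Note to self, keep the two hydrogens straight: H3 starts on N3 and ends on N7, while H4 starts on B4 and ends on C2. So the nitrogen of one molecule passes its hydrogen to the nitrogen of the other, and boron passes its hydrogen to carbon.

The amine borane `[BH3-:4][NH3+:3]` is one boron-nitrogen unit. B4 carries three hydrogens and N3 carries three hydrogens, and the drawing puts a formal minus on B4 and a formal plus on N3. H4 and H3 are the two hydrogens that leave; the other four stay put.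

The imine `C/[N:7]=[CH:2]/c1cccc(C#N)c1` has N7 bearing a methyl group and no hydrogen. C2 bears one hydrogen and a benzene ring, and that ring has a cyano group meta to C2. No bond of the ring or of the cyano group changes.

On the right, `C[NH:7][CH2:2]c1cccc(C#N)c1` is a secondary amine: N7 now bears the methyl group, the former H3 and C2, and C2 bears two hydrogens and the ring. In `[BH2:4][NH2:3]` the formal charges are gone, and B4 and N3 each bear two hydrogens.

Barriers from the separated molecules, in electronic energy, in the gas phase, on geometries optimised at B3LYP-D3(BJ)/def2-SVP. -7.5 kcal/mol: by so much this step's barrier moves from B3LYP/def2-SVP, 14.1 kcal/mol, to B3LYP-D3(BJ)/def2-SVP, 6.6 kcal/mol. The 44 steps of its class computed alike show -7.4 kcal/mol in the median for that change, eight of ten between -8.0 kcal/mol and -6.5 kcal/mol: this step lies inside that span. A next step of this class computed alike: its barrier at B3LYP/def2-SVP plus the class's median, give or take 0.9 kcal/mol, is what to expect at B3LYP-D3(BJ)/def2-SVP: it held in eight of ten or more of these steps. For this step too the sum came within the allowance: 6.7 kcal/mol, 0.1 kcal/mol from its barrier at B3LYP-D3(BJ)/def2-SVP. B3LYP-D3(BJ)/def2-SVP puts this step's barrier too low: on the same geometries ωB97M-V/def2-TZVP gives 13.7 kcal/mol.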